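Let us look at what surrounds the reacting atoms in `C([CH:6]=[CH2:8])Oc1c(Br)cc(c([c:3]1)O)/C=C1/C(=O)N(CC(CC)CC)C(=O)S1>>O=C1S/C(=C\c2c(O)[c:3]3c(OC[CH:6][CH2:8]3)c(c2)Br)C(=O)N1CC(CC)CC`. C3 is the radical carbon of the benzene ring, and its two ring neighbours carry the allyloxy group and the hydroxyl group. The bromine stands on the ring carbon next to the one with the allyloxy group. C6 and C8 are the alkene carbons of the allyl group: C8 is the terminal methylene, and C6 is bonded to the methylene next to the ether oxygen. We need one new bond, C8-C3, and C8-C6 becomes single. In the product we find the radical centre on C6.

As drawn, the step is a six-membered ring closure by an aryl radical onto an allyl group.

The forecaster reasoned that an aryl sigma radical is very reactive because its unpaired electron sits in an in-plane orbital with high s character. It expected a strongly exothermic step and an early transition state. The forecaster argued that the short tether must bend so that this orbital can reach the far alkene carbon. That bending should make the closure costlier, and the forecaster judged that attack at the unsubstituted terminus would only partly repay it. The forecaster expected the forming C8-C3 bond to be long at an early transition state, and it thought the tether would compress it a little.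

Now we turn to the geometry. For the alkene carbons the calculation shows a C8-C6 distance of 1.32 Å at the path's reactant end and a C8-C6 distance of 1.35 Å at the saddle point. The forming bond shows C8-C3 at 2.30 Å at the saddle. The guess of 2.28 Å for C8-C3 proved 0.02 Å too short.

How high is the climb? Counting starts at the minimum at the start of the path, with gas-phase electronic energy. Energies and structures stem from the neural network potential OrbMol v2. We write on the board a barrier of 6.4 kcal/mol. The blind forecast of 7.0 kcal/mol for the barrier turned out 0.6 kcal/mol too high. The path was followed from a single initial conformer.

Where does the step land? The computed structure shows C8-C3 measuring 1.51 Å at the path's end and a C8-C6 distance of 1.48 Å at the product end of the path. For the step as a whole we have a reaction energy of -38.9 kcal/mol, from the first minimum to the last. The potential approximates ωB97M-V in def2-TZVPD.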